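The question is how high the barrier of `[C-:5]#[O+:9].[H]/N=[C:4](/N)[CH3:2]>>[H]/N=[C:4](/N)[C:5](=[O:9])[CH3:2]` stands and what its transition state looks like.

On seeing the structures, the forecaster pictured an insertion of carbon monoxide into a carbon-carbon single bond, with the methyl carbon C2 walking from C4 onto C5. Partner A is `[C-:5]#[O+:9]`, which bears C5 and O9, and partner B is `[H]/N=[C:4](\[CH3:2])N`, which bears C2 and C4. In partner B, C4 bears C2 and two nitrogens, one doubly bonded and one singly bonded. C5 is the carbon of the triple bond, with O9 at its other end. Two bonds form, C2-C5 and C4-C5, while C2-C4 breaks, and C5-O9 is drawn as a double bond in the product.

The forecaster reasoned that an uncatalysed insertion into a strong single bond would be intrinsically difficult. It expected the very stable triple bond to be partly sacrificed before the new carbon-carbon bonds would pay that cost back. It reasoned that this cost would decide the height of the barrier. The forecaster judged the overall step to be roughly thermoneutral to mildly exothermic, with one carbon-carbon bond traded for two and the triple bond degraded to a ketone double bond. It reasoned that this symmetry of the bonding changes would put the transition state in the central region. The forecaster expected C2-C4 to be stretched there, and it expected the forming C2-C5 to be still a little longer than C2-C4.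

Turning to the calculation, barriers are counted from the separated molecules; unless something else is named they are given in electronic energy, in the gas phase, at M06-2X/def2-TZVP//B3LYP-D3(BJ)/def2-SVP. On the geometries optimised at B3LYP-D3(BJ)/def2-SVP, the saddle point's and those of the minima on both sides, the barrier in electronic energy above the separated molecules in the gas phase comes to 76.8 kcal/mol at B3LYP-D3(BJ)/def2-SVP, 84.6 kcal/mol at ωB97M-V/def2-TZVP and 83.3 kcal/mol at M06-2X/def2-TZVP. The blind forecast of 58.0 kcal/mol for the barrier in electronic energy above the separated molecules at M06-2X/def2-TZVP//B3LYP-D3(BJ)/def2-SVP in the gas phase was 25.3 kcal/mol too low.

The geometry of the saddle point comes next, and the bond that breaks is the place to begin. This bond comes from C2-C4 at 1.52 Å at the reactant end of the path, and the optimised saddle point has C2-C4 at 1.92 Å at the transition state. The forecast of 1.95 Å for C2-C4 was 0.03 Å too long, which counts as a hit. The new bond to the methyl carbon appears as C2-C5 at 2.10 Å, on the way to C2-C5 at 1.51 Å at the product end of the path. The blind forecast of 2.05 Å for C2-C5 at the transition state was 0.05 Å too short, which counts as a hit. The remaining new bond stands as C4-C5 at 1.46 Å, set beside C4-C5 at 1.54 Å at the product end of the path.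

The calculation locates this saddle point with a single imaginary frequency of 755i cm-1. The motion of that mode is shared out over the three bonds. Of the stretching of the three forming and breaking bonds in the imaginary mode, C2-C4 makes up 68%. Of the stretching of the three forming and breaking bonds in the imaginary mode, C2-C5 makes up 25%. Of the stretching of the three forming and breaking bonds in the imaginary mode, C4-C5 makes up 7%.

How far each bond has come needs a measure: the bond orders are of Wiberg's kind, in the IAO basis and the charges are IAO charges, at B3LYP-D3(BJ)/def2-SVP. The structure carries C4-C5 with a bond order of 0.99 at the transition state, C2-C4 with a bond order of 0.45 and C2-C5 with a bond order of 0.33. The carbon-oxygen link stands as C5-O9 with a bond order of 2.14.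

Charge is the next question, and it concerns the flow between the two molecules. Here partner A has given up 0.20 e of charge at the transition state, and partner B has taken up 0.20 e of charge at the transition state. On the atom that joins the two, the calculation runs from C5 with a charge of 0.16 e at the reactant end of the path to C5 with a charge of 0.42 e at the transition state.

One further question is how the bonds share the work along the path. Along the path the bonds change in one stage, and along the path C4-C5 changes before C2-C4. C4-C5 has made 106% of its change in bond order at the transition state, while C2-C4 has made 56% of its change in bond order. C2-C5 has made 33% of its change in bond order. On average the three forming and breaking bonds stand at 65% of their change in bond order, and the step has a synchronicity of 0.68 at the transition state. The blind forecast that the transition state would be central does not hold: this is a late transition state.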